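At the reactant end of the path there are two separate molecules and every bond is still as drawn. One is the diazo compound `COC(=O)[C:3](C#N)=[N+:6]=[N-:5]`. Its carbon C3 carries a methyl ester group and a cyano group and is tied to N6, which in turn holds the terminal nitrogen N5. As drawn, N6 has the positive formal charge and N5 the negative one. The other molecule is methyl vinyl ether, `CO[CH:7]=[CH2:2]`. Here C7 is the alkene carbon that bears the methoxy group, and C2 is the plain methylene end.

The product is `COC(=O)[C@@:3]1(C#N)[N:6]=[N:5][CH2:2][C@@H:7]1OC`, a ring of five atoms made up of C3, N6, N5, C2 and C7. Reading the two sides against each other tells which bonds are involved. C3-C7 forms, and that puts the ester, the cyano group and the methoxy group on neighbouring ring carbons. N5-C2 forms, and that ties the terminal nitrogen to the methylene end. C3-N6 drops to a single bond, and C7-C2 drops to a single bond as well. The whole change is written `COC(=O)[C:3](C#N)=[N+:6]=[N-:5].CO[CH:7]=[CH2:2]>>COC(=O)[C@@:3]1(C#N)[N:6]=[N:5][CH2:2][C@@H:7]1OC`.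

That leaves the questions a drawing cannot settle. How high is the climb? Where along the way does the top lie? Does the ring close in a single sweep, or is there a pause with only part of it made? How far have the two new bonds come at a given place on the way?

Two conventions are needed for what comes next: barriers are counted from the complex of the two partners; unless something else is named they are given in electronic energy, in the gas phase, at B3LYP-D3(BJ)/def2-SVP, and the bond orders are of Wiberg's kind, in the IAO basis.

The thing to look at on the way up is the pair of gaps between the two molecules, from C3 to C7 and from N5 to C2. In the calculation, 24% into the stretch of the path in which the bonds change, the electronic energy at B3LYP-D3(BJ)/def2-SVP in the gas phase stands at 19.7 kcal/mol above the complex of the two partners; C3-C7 is 2.57 Å long (bond order 0.12), N5-C2 is 2.21 Å long (0.24).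

Next is the top itself. Here the transition state lies at 43% of the stretch of the path in which the bonds change, and judged by how far the bond changes have come, the transition state is early. The climb comes out as a barrier in electronic energy above the complex of the two partners at B3LYP-D3(BJ)/def2-SVP in the gas phase that comes to 23.0 kcal/mol. A second method, applied to the same geometries, gives a barrier in electronic energy above the complex of the two partners at ωB97M-V/def2-TZVP//B3LYP-D3(BJ)/def2-SVP in the gas phase that comes to 26.3 kcal/mol.

As for the question of a pause, along the path the bonds change in one stage. For each new bond there is also a marker of its progress. For the carbon-carbon link, C3-C7 reaches half of its change at 62% of the stretch of the path in which the bonds change. For the nitrogen-carbon link, N5-C2 reaches half of its change at 44% of that stretch.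

Beyond the top, the same two gaps are again what to look at, now on the product side, where the ring is taking its shape. The computed path shows that 76% into the stretch of the path in which the bonds change, the electronic energy at B3LYP-D3(BJ)/def2-SVP in the gas phase stands at 9.6 kcal/mol above the complex of the two partners; C3-C7 is 2.04 Å long (bond order 0.60), N5-C2 is 1.60 Å long (0.90).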